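A: Which groups sit next to the metal in this step? `[CoH:6]<-1(<-[C-]#[O+])(<-[C-:2]#[O+])(<-[P:1](c2ccccc2)(c2ccccc2)c2ccccc2)<-[CH:3](=[CH2:4]1)CN1C(=O)C(c2c1c(Br)cc(Br)c2)=O>>[Co:6]([CH2:4][CH2:3]CN1C(=O)C(=O)c2c1c(cc(c2)Br)Br)(<-[C-:2]#[O+])(<-[P:1](c1ccccc1)(c1ccccc1)c1ccccc1)<-[C-]#[O+]`

B: At the start Co6 holds triphenylphosphine and two carbon monoxide ligands. Beside them sit the hydride H6 and the alkene C3-C4, whose inner carbon C3 carries a methylene tied to the nitrogen of a dibromoisatin ring. An arrow in the drawing shows a ligand atom that lends electrons to the metal, and arrows from neighbouring carbons stand together for one side-on hold.

A: And which bonds move?

B: The step is a hydride shift from cobalt to the inner carbon of a bound alkene. C3-H6 forms while Co6-H6 and Co6-C3 turn into an agostic contact.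

A: What does the drawing hide on the right-hand form?

B: The drawing omits it, but at the end H6 and C3 are still held by Co6, an agostic contact.

A: How were the points obtained?

B: The neural network potential OrbMol v2 gave the geometries and energies; OrbMol v2 aims to copy ωB97M-V/def2-TZVPD, and a small network trained at that level on similar steps corrected geometries and energies alike. The complex was treated as a singlet throughout.

A: Were other ligand arrangements tried?

B: One arrangement of the ligands was computed.

A: And the rest of the molecule, with its isatin carbonyls?

B: No other reactive group of the molecule was examined.

A: Where do the phosphine and the alkene stand on the metal?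

B: On Co6, P1 starts opposite H6, and at the end it still stands opposite H6. At the start the alkene lies across the line from Co6 to H6, so its turn is part of the climb.

A: The forecaster had the structures, the type of step, the method and a remark on the start, but no number. The forecaster reasoned that the alkene had to twist on the metal while H6 shifted, and it judged that electrons lent back from the electron-rich cobalt held the alkene in its first orientation, making that twist a real share of the cost. It expected the hydride to migrate readily, helped by a phosphine that loosened Co6-H6 somewhat. It judged that the carbonyl ligands took up charge as the metal let go of the alkene, and that the dibromoisatin group stayed too remote to do more than withdraw a little charge and add some crowding at C3. It therefore expected a moderate barrier. For the end, it reasoned that a strong carbon-hydrogen bond and a metal-carbon bond replaced the metal-hydrogen bond and the alkene hold, while the metal lost electron count, and it expected only a mild release of energy. It pictured the saddle point as a hydride transfer shared among cobalt, H6 and C3, with Co6-H6 only a little stretched and C3-H6 still long.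

B: Energies are gas-phase electronic energy, measured from the starting minimum. The step needs a climb of 6.0 kcal/mol to the saddle point. The path was followed from one initial conformer. On the barrier the forecaster offered 12.0 kcal/mol, which is 6.0 kcal/mol too high.

A: And the far side of the path?

B: Counted from the start, the final form is 2.4 kcal/mol higher, and the final form faces an activation barrier of 3.6 kcal/mol for the way back. The forecast of -5.0 kcal/mol for the end minus the start lay 7.4 kcal/mol too low. Zero-point energy is left out of the electronic energies, and a hydrogen moves in this step.

A: What about the bond being made?

B: At the transition state C3-H6 is 1.63 Å, at the end 1.23 Å. On C3-H6 at the saddle point the forecaster gave 1.70 Å, which is 0.07 Å too long.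

A: And the bond to the hydride?

B: Co6-H6 is 1.46 Å at the start, 1.49 Å at the saddle point and 1.62 Å at the end. The forecast of 1.55 Å for Co6-H6 at the saddle point ended up 0.06 Å too long.

A: How does the alkene part of the hold behave?

B: At the transition state Co6-C3 comes to 2.11 Å; it is 2.08 Å at the start and 2.14 Å at the end. Co6-C4 runs from 2.06 Å at the saddle to 1.97 Å at the end. At the start C3-C4 is 1.40 Å, at the transition state 1.41 Å, at the end 1.47 Å.

A: And the ligands that stay on cobalt?

B: At the start Co6-P1 is 2.25 Å, at the saddle point 2.18 Å, at the end 2.14 Å. Co6-C2 is 1.77 Å at the start, 1.81 Å in the transition structure and 1.82 Å at the end. The calculation did not choose which carbon ends on cobalt; the drawing set it.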